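The step, start and end together: `[Au+:1]<-1(<-[C:6]2N(C=CN2C(C)C)C(C)C)<-[C:4](#[C:3]1c1c(c([C@]2(c3c(c(C(F)(F)F)ccc3)NC2=O)[OH:2])cc(Cl)c1)[OH:7])C>>[Au:1](<-[C:6]1N(C=CN1C(C)C)C(C)C)[c:3]1c2c(c([C@@]3(C(Nc4c3cccc4C(F)(F)F)=O)[OH:2])cc(Cl)c2)[oH+:7][c:4]1C`. Start at the far end, on the benzene ring of the oxindole, where a trifluoromethyl group sits on the carbon next to the one bearing the ring nitrogen. The oxindole carbon that carries hydroxyl O2 also bonds to a phenol ring with a chlorine on it. On that ring, the carbon bearing O7 and its H7 lies between this bond and C3, an alkyne carbon. C3 is triple-bonded to C4, which ends in a methyl group, and this pair leads to the metal, Au1. Behind energies and geometries stands OrbMol v2 (a neural network potential). An arrow marks a ligand atom that lends electrons to the metal, and neighbouring carbons with arrows are held side-on as one unit. At the start Au1 holds a diisopropyl imidazolylidene carbene. The step is the attack of an ortho heteroatom on an aryl alkyne bound to gold. The whole is a singly charged cation, computed without a counterion. This is a single step of the cycle, from a complex treated as formed. As the drawing has it, C4-O7 forms while Au1-C4 breaks.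

The forecaster was given the structures, the type of step, the method and a remark on the start, and no number. The forecaster began with the carbene, a strong and compact donor that left the cationic gold somewhat less hungry for electrons, though the side-on alkyne still looked well activated. Because the methyl group on C4 supported positive charge there and the aryl group held gold towards C3, it pictured the metal already slipped towards C3, which favoured attack at C4. It judged O7 a poor nucleophile, a neutral phenol oxygen whose lone pair was partly spread into the ring, and it reasoned that the endo closure demanded a strained approach, with the alkyne bending while the ring stayed rigid; together these led it to expect a moderate barrier. It then weighed the product, an acidic oxonium that kept H7 on O7 and had little around it to support the charge, against a new sigma carbon-gold bond, some aromatic character in the furan ring and the chance for O2 to accept a hydrogen bond from H7. Those effects seemed to cancel, leaving a step a little downhill. From a near-neutral step the forecaster expected a fairly central saddle point, somewhat early in bond formation, with gold well along its slide from C4 onto C3.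

OrbMol v2 was fitted to ωB97M-V/def2-TZVPD, and a small network taught at this level on like steps corrected its electronic energies. Zero-point energy is left out of the electronic energies. Gas-phase electronic energy is meant, counted from the starting form. The calculation gave a climb of 16.1 kcal/mol to the saddle point. The barrier comes from one initial conformer. The guess for the barrier, 15.0 kcal/mol, proved 1.1 kcal/mol too low. The end lies 13.8 kcal/mol above the start, and the forecast of -3.0 kcal/mol for end minus start proved 16.8 kcal/mol too low. In one direction, forward or back, the barrier lies near the method's error.

C4-O7 is 1.84 Å in the transition structure and 1.52 Å after the step, and on C4-O7 in the transition state the forecaster named 1.98 Å, which is 0.14 Å too long. At the saddle point Au1-C4 measures 2.94 Å; it is 2.24 Å before the step and 3.03 Å after the step. The guess for Au1-C4 in the transition structure, 2.62 Å, turned out 0.32 Å too short. Au1-C3 moves from 2.20 Å through 2.07 Å at the transition state to 2.05 Å. C3-C4 is 1.23 Å before the step, 1.29 Å in the transition structure and 1.33 Å after the step. The angle Au1-C3-C4 passes from 76° through 120° in the transition state to 126°. Before the step Au1-C6 is 2.04 Å, at the saddle point 2.05 Å, after the step 2.05 Å. The angle C6-Au1-C3 is 179° both at the transition state and after the step. Before the step H7···O2 is 1.8 Å, at the transition state 1.7 Å, after the step 1.6 Å.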